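Groups on the reacting atoms, as drawn. In `CO[C:6](C)=[C:7]=O`, a ketene, C6 carries a methoxy group and a methyl group and is double-bonded to C7, the central carbon, which holds the ketene's oxygen. In `COC(=O)OC[CH:3]=[O:2]`, an aldehyde, C3 is double-bonded to O2 and carries one hydrogen and a methylene group. That methylene group is bonded to an oxygen of a methyl carbonate, which puts the carbonate one carbon away from the reacting carbon. C6 has no hydrogen on it, and C3 has exactly one.

Two bonds form between the molecules: C6-C3 forms, joining the substituted ketene carbon to the aldehyde carbon, and C7-O2 forms, joining the central ketene carbon to the aldehyde oxygen. C6-C7 drops to a single bond, and C3-O2 drops to a single bond.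

New in the product `COC(=O)OC[C@@H:3]1[C@@:6](C)(OC)[C:7](=O)[O:2]1` is a four-membered ring of three carbons and one oxygen. C7 now bears the ring's carbonyl oxygen, O2 is the ring oxygen, and C6 and C3 are new stereocentres.

We have computed 43 reactions of this reaction's class ourselves and counted them into a card (a summary in numbers, counted over reactions of one class); as drawn, each of them is a [2+2] cycloaddition of a ketene with a carbonyl compound to a beta-lactone; without exception they pair dichloroketene, or a ketene with a methyl group and a further group on its end carbon, with an aliphatic aldehyde. Energies are electronic energies at ωB97M-V/def2-TZVP//B3LYP-D3(BJ)/def2-SVP in the gas phase; a barrier counts from the separated molecules. From 14.8 kcal/mol to 26.1 kcal/mol run the middle eight tenths of the card's barriers; the median of all is 20.5 kcal/mol. Tried on its own members, each left out in turn, the median of the others misses the calculated barrier by 3.4 kcal/mol on the mean; 37% of these estimates lie within two kcal/mol. For this reaction the estimate, the median of the other members, is 20.5 kcal/mol. Computed for this reaction itself, the barrier is 14.8 kcal/mol. That lies at the lower edge of the span of the card's middle eight tenths, within 0.1 kcal/mol of that end. The estimate came out 5.7 kcal/mol too high, a miss larger than the card's mean error of 3.4 kcal/mol. At the saddle point, eight of ten of the card's reactions show C6-C3 at 2.11 Å to 2.60 Å; estimate 2.39 Å, calculation 2.28 Å; eight of ten of the card's reactions show C7-O2 at 1.58 Å to 2.08 Å; estimate 1.86 Å, calculation 2.03 Å.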